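`[CH:5]#[N+:3][NH-:8].Fc1ccc([CH:7]=[O:4])cc1`

Student: Which atoms of these two molecules end up in a ring, and which bonds change there?

Tutor: The ring in which the bonds change has five atoms, C5, N3, N8, C7 and O4, and the reaction as drawn is `[CH:5]#[N+:3][NH-:8].Fc1ccc([CH:7]=[O:4])cc1>>Fc1ccc([C@@H:7]2[NH:8][N:3]=[CH:5][O:4]2)cc1`.

The step drawn here, read from left to right, is a 1,3-dipolar cycloaddition of a nitrile imine to a carbonyl group.

Take the two molecules on the left in turn. The first, `[CH:5]#[N+:3][NH-:8]`, is a chain of three heavy atoms: C5 carries one hydrogen and a triple bond to N3, N3 carries a formal positive charge, and N8 carries one hydrogen and a formal negative charge. The second, `[O:4]=[CH:7]c1ccc(F)cc1`, is a benzene ring with a fluorine atom para to a formyl group, whose carbon C7 carries one hydrogen and a double bond to O4. On the right stands a single molecule, `Fc1ccc([C@@H:7]2[NH:8][N:3]=[CH:5][O:4]2)cc1`, with the five atoms closed into a ring. Two bonds form, C5-O4 and N8-C7. No drawn connection between two atoms is lost. The C5-N3 triple bond drops to a double bond, and O4-C7 drops to a single bond. The formal charges on N3 and N8 are absent from the product as drawn. C7 bears the para-fluorophenyl ring and is a stereocentre in the product, drawn as one configuration.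

Throughout this class two molecules become one; for both reaction energies the reactant side's energy is taken off the product side's: a difference between the separate, relaxed molecules of the two sides; energies, geometries and harmonic frequencies alike come from B3LYP-D3(BJ)/def2-SVP, gas phase; 298.15 K, every species an ideal gas at 1 atm.

A correction of +17.7 kcal/mol leads from this step's reaction energy of -45.5 kcal/mol in electronic energy to -27.8 kcal/mol in free energy.

+13.4 kcal/mol is the entropy term by itself: two freely moving molecules have become one, which trades translation and rotation for vibration; the remaining +4.3 kcal/mol of the correction comes from zero-point energy and thermal enthalpy.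

Whatever the class, over 22,021 computed steps in which two molecules become one, the largest with 28 non-hydrogen atoms, the correction has a median of +18.1 kcal/mol, and four in five lie between +16.1 kcal/mol and +19.7 kcal/mol; for a similar step of a class not counted here: add 18.1 kcal/mol to its electronic reaction energy; margin 2.0 kcal/mol. The margin is too narrow for some kinds of joining, though, whose correction is only about 15 kcal/mol.

Among 67 counted steps of this class the median correction is +19.0 kcal/mol; +17.7 kcal/mol to +20.1 kcal/mol holds four in five; this step lies at the lower end of that range.

For a further step of the class: add 19.0 kcal/mol to its electronic reaction energy to obtain the one in free energy; margin 1.3 kcal/mol (how far that range reaches from its median); a margin here is on the correction alone, not on the reaction energy's own accuracy.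

On this step the coarser rule gives -27.4 kcal/mol against -27.8 kcal/mol computed: 0.4 kcal/mol apart, inside the coarser rule's margin of 2.0 kcal/mol.

By the class's rule the estimate is -45.5 kcal/mol plus 19.0 kcal/mol, or -26.5 kcal/mol: a gap of 1.3 kcal/mol to the computed -27.8 kcal/mol, inside that rule's margin of 1.3 kcal/mol; on this step the rule by the count of molecules is the closer of the two.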